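`[cH:5]1[cH:3][n:1][n:9][cH:2][n:7]1.CC(C)(C)[CH:6]=[CH2:4]>>CC(C)(C)[C@H:6]1[C@@H:2]2[N:9]=[N:1][C@@H:3]([CH:5]=[N:7]2)[CH2:4]1`

`[cH:5]1[cH:3][n:1][n:9][cH:2][n:7]1.CN(C)C(=O)[CH:6]=[CH2:4]>>CN(C)C(=O)[C@H:6]1[C@@H:2]2[N:9]=[N:1][C@@H:3]([CH:5]=[N:7]2)[CH2:4]1`

The two reactions shown share their class: either one, taken from left to right as drawn, is a Diels-Alder reaction of an azine with an alkene or allene.

The single change between the two reactions is the group on C6: a tert-butyl group in the tert-butyl member, and a dimethylcarbamoyl group, bound through its carbonyl carbon, in the dimethylcarbamoyl member. In each member the left-hand side holds two molecules: a six-membered ring of the atoms C5, C3, N1, N9, C2 and N7, and an alkene with the double bond C4-C6, where C4 is a methylene end and C6 bears the group. The right-hand side is one bicyclic molecule in which C2 and C3 are the bridgeheads, linked by three two-atom bridges: N9 and N1, N7 and C5, C6 and C4. Two bonds are new on the right-hand side, C3-C4 and C2-C6. C4-C6 drops to a single bond. Of the bonds of the former ring, N1-N9 and C5-N7 are double bonds on the right-hand side, while C3-N1, N9-C2, C5-C3 and C2-N7 are single bonds. The group stands on C6 on both sides, directly on an atom whose bonds change: C6 carries the new bond C2-C6 as well as C4-C6.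

Structures are not part of the comparison: reactants and products are those of B3LYP-D3(BJ)/def2-SVP, and so are the harmonic frequencies; both reaction energies are defined alike: the difference between the separate, relaxed molecules of the two sides, with the left-hand side subtracted; a difference of 1.0 kcal/mol or less is too close to call; above that, the lower reaction energy is the more negative or less positive one; the reaction energies compared come from the single level B3LYP-D3(BJ)/def2-SVP, for the gas phase; each free energy is that of ideal gases at 1 atm and 298.15 K; a product that is one molecule has less free motion than the two reactants had, and only the free energy counts that loss of entropy.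

Taken in electronic energy, the reaction energy is -15.5 kcal/mol in the tert-butyl member's case and -16.9 kcal/mol in the dimethylcarbamoyl member's, so that the dimethylcarbamoyl member lies 1.4 kcal/mol lower.

In free energy the reaction energy of the tert-butyl member is 3.1 kcal/mol and that of the dimethylcarbamoyl member 2.2 kcal/mol: too close to call, the difference being 0.9 kcal/mol.

The difference, the dimethylcarbamoyl member's reaction energy less the tert-butyl member's, is what a formal exchange would cost or give: the dimethylcarbamoyl member's reaction forwards together with the tert-butyl member's backwards.

As the kind of energy changes, the tert-butyl member's reaction energy shifts by +18.6 kcal/mol, the dimethylcarbamoyl member's by +19.1 kcal/mol; with its sign, the difference is -1.4 kcal/mol before and -0.9 kcal/mol after the change, 0.5 kcal/mol apart.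

For 319 counted pairs from 277 reactions of the class, by size, reaction energies shift by 18.9 kcal/mol in the median and differences change by 0.6 kcal/mol; eight in ten differences change by no more than 1.1 kcal/mol; a lower member is named in electronic energy in 233 pairs; in free energy that member stays lower in 213, gives way in none, and the call is too close in 20; this pair was itself counted for the class.

Given a further pair from this class, take the difference as it stands in electronic energy and use that value in free energy: eight pairs out of ten stay within 1.1 kcal/mol; the lower member stays the lower in 213 of 233 pairs that can be ranked; single reaction energies are shifted at least twice as much, 18.9 kcal/mol against 0.6 kcal/mol in the median; whether the harmonic treatment is right in itself, these counts do not say.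

This pair: a change of 0.5 kcal/mol in the difference, within the 1.1 kcal/mol that covers eight pairs in ten; the ranking that can be given in electronic energy, with the dimethylcarbamoyl member lower, is too close to call in free energy.

How often such an estimate holds was counted on some computed cases of the class; for further cases it may hold less often.

B3LYP-D3(BJ)/def2-SVP puts the electronic reaction energies too high: on the same geometries ωB97M-V/def2-TZVP gives -18.6 kcal/mol for the tert-butyl member and -20.4 kcal/mol for the dimethylcarbamoyl member. In free energy that makes -1.3 kcal/mol for the dimethylcarbamoyl member, too near zero to call uphill or downhill.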